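Which bonds are new on the product side of the step `CO[C:5]([CH:7]=[CH2:6])=[CH2:3].O=C1C=CC(=O)[CH:8]=[C:2]1Br>>CO[C:5]1=[CH:7][CH2:6][C@:2]2(Br)C(=O)C=CC(=O)[C@@H:8]2[CH2:3]1`, which are gone, and what sits at the reacting atoms?

On the left stand two molecules. In the diene `[CH2:6]=[CH:7][C:5](=[CH2:3])OC`, a methoxy group sits on C5, an inner carbon of the diene that is bonded to the methylene end C3. The other inner carbon, C7, carries one hydrogen and is bonded to the methylene end C6. The second molecule, `O=C1C=CC(=O)[C:2](Br)=[CH:8]1`, is a quinone that bears bromine: a six-membered ring with two carbonyl groups. Its reacting carbons are C2, which bears the bromine, and C8, which bears a hydrogen, and each of them is bonded to a carbonyl carbon.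

As drawn, from left to right, this step is a Diels-Alder reaction.

On the right stands one molecule, `CO[C:5]1=[CH:7][CH2:6][C@:2]2(Br)C(=O)C=CC(=O)[C@@H:8]2[CH2:3]1`, with two six-membered rings that share one bond. C6-C2 forms, and C3-C8 forms. These two new bonds each join a methylene end of the diene to a carbon of the quinone ring. The new ring runs through C2, C6, C7, C5, C3 and C8. Three drawn double bonds are gone: C6-C7 drops to a single bond, C5-C3 drops to a single bond, and C2-C8 drops to a single bond and is the bond that the two rings share. C7-C5 rises to a double bond, and its C5 end carries the methoxy group. On the product side, C2 is bonded to bromine, C6, C8 and a carbonyl carbon, while C8 is bonded to hydrogen, C2, C3 and the other carbonyl carbon.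

One set of geometries, optimised at B3LYP-D3(BJ)/def2-SVP, serves both levels; all energies are electronic energies in the gas phase; reaction energies are differences between the separate, relaxed molecules of the two sides.

This step's reaction energy is -33.8 kcal/mol at B3LYP/def2-SVP and -45.3 kcal/mol at B3LYP-D3(BJ)/def2-SVP: a shift of -11.5 kcal/mol.

Over 4,069 counted steps of this class, the shift has a median of -9.3 kcal/mol, eight of ten from -11.3 kcal/mol to -7.7 kcal/mol; this step is among those counted and lies under that span.

Given a further step of the class, its reaction energy at B3LYP/def2-SVP less 9.3 kcal/mol stands for the one at B3LYP-D3(BJ)/def2-SVP, give or take 2.0 kcal/mol (how far that span reaches from its median); such a margin covers the move from one level to the other and says nothing of the error left at the second.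

On this step: -33.8 kcal/mol less 9.3 kcal/mol gives -43.1 kcal/mol; the value computed at B3LYP-D3(BJ)/def2-SVP is -45.3 kcal/mol, 2.2 kcal/mol away, outside the margin.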